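Notes on carbon monoxide loss from two ring compounds, written for later. Both reactants are five-membered rings: `CO[C:2]1=[C:3](C)[C:1](=[O:5])[C:10](=[O:6])[N:4]1C` is the methoxy member and `C[C:3]1=[C:2](c2cccnc2)[N:4](C)[C:10](=[O:6])[C:1]1=O` is the 3-pyridyl member. Going round the ring, N4 carries a methyl group, C2 carries the group that varies, C3 carries a methyl group, and C1 and C10 are carbonyl carbons, with O6 on C10. C10 sits between N4 and C1, and it leaves with O6 as carbon monoxide. N4-C10 breaks and C10-C1 breaks. In the open chain left behind, N4-C2 rises to a double bond, C1-C3 rises to a double bond and C3-C2 drops to a single bond, while in the carbon monoxide C10-O6 rises to a triple bond. The chains are `C/N=C(\OC)C(C)=C=O` and `C/N=C(/C(C)=C=O)c1cccnc1`, in the same order as the reactants.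

The one change is the group on C2. C2 is an end of neither breaking bond, but it is bonded directly to N4, and N4 is an end of N4-C10. The group therefore stands next to an atom that loses a bond.

From these structures the forecaster reasoned that the lone pair on N4 would swing toward C2 at the transition state. It pictured C2 with appreciable positive, iminium-like character at that stage. A methoxy group on C2 should stabilise such a carbon as a strong lone-pair donor. The forecaster judged the 3-pyridyl group a mildly withdrawing ring that would give that carbon little help. It expected the methoxy member to have the lower barrier and guessed a size for the gap.

Unless something else is named, an energy here is an electronic energy at ωB97M-V/def2-TZVP on geometries from B3LYP-D3(BJ)/def2-SVP in the gas phase, and a barrier is counted from the reactant at its lowest located minimum. The blind forecast that the methoxy member would have the lower barrier holds: the barrier in electronic energy above the reactant at its lowest located minimum at ωB97M-V/def2-TZVP//B3LYP-D3(BJ)/def2-SVP in the gas phase for the methoxy member, 46.5 kcal/mol, is lower than that for the 3-pyridyl member, 47.7 kcal/mol. Now the size of the gap: the blind forecast of 3.0 kcal/mol for the gap by which the methoxy member would lie below the other, both barriers taken in electronic energy above the reactant at its lowest located minimum at ωB97M-V/def2-TZVP//B3LYP-D3(BJ)/def2-SVP in the gas phase, came out 1.8 kcal/mol too large, which counts as a hit. Taken from the methoxy member to the 3-pyridyl member, the barrier in electronic energy above the reactant at its lowest located minimum at ωB97M-V/def2-TZVP//B3LYP-D3(BJ)/def2-SVP in the gas phase of the 3-pyridyl member lies 1.2 kcal/mol above that of the methoxy member. For the method behind the geometries, the barrier in electronic energy above the reactant at its lowest located minimum at B3LYP-D3(BJ)/def2-SVP in the gas phase for the methoxy member, 49.2 kcal/mol, is lower than that for the 3-pyridyl member, 50.4 kcal/mol.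

Now to each transition state, one bond at a time. The charges are IAO charges and the bond orders are of Wiberg's kind, in the IAO basis, at B3LYP-D3(BJ)/def2-SVP. As for the place on the path, the transition state is late in both members. The two breaking bonds come up here, N4-C10 and C10-C1, along with their carbons C10 and C1. On these, the two members are about the same in the share of its change in bond order that N4-C10 has made, the share of its change in bond order that C10-C1 has made, the charge on C10 and the charge on C1, all at the transition state. At the far end of the step, the reaction energy in electronic energy between the separate, relaxed molecules of the two sides at ωB97M-V/def2-TZVP//B3LYP-D3(BJ)/def2-SVP in the gas phase for the methoxy member, 32.0 kcal/mol, and that for the 3-pyridyl member, 32.0 kcal/mol, are about the same.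

That leaves N4, the atom next to the carbon that carries the changed group. On this atom, the charge on N4 at the transition state of the methoxy member, -0.30 e, is more negative than that at the transition state of the 3-pyridyl member, -0.24 e.

Does the charge on N4 at the transition state go along with the barrier here?

In this pair the lower barrier in electronic energy above the reactant at its lowest located minimum at ωB97M-V/def2-TZVP//B3LYP-D3(BJ)/def2-SVP in the gas phase goes with the more negative charge on N4 at the transition state.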